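Take the step `C[N:4]=[N+:8]=[N-:6].COC(=O)O[CH:9]=[CH2:3]>>COC(=O)O[C@H:9]1[N:4](C)[N:8]=[N:6][CH2:3]1`. A methyl group sits on N4, at one end of the azide chain N4, N8, N6, and N6 at the other end carries no group at all. In the alkene, C9 bears the oxygen of a carbonate group, which ends in a methoxy group, and C3 is a methylene end. The drawn product joins N4 to C9 and N6 to C3, so the nitrogen with the methyl group ends up bonded to the carbon with the carbonate oxygen. Two bonds form, N4-C9 and N6-C3. C9-C3 drops to a single bond, and N4-N8 drops to a single bond. As drawn, from left to right, this step is a 1,3-dipolar cycloaddition of an azide to an alkene.

The saddle point and the minima on both sides were optimised at B3LYP-D3(BJ)/def2-SVP, and every other level below is a single point on those geometries. At the saddle point the reacting atoms form a ring of five atoms. How high is the barrier for this pairing of ends, what is the reaction energy, and by how much do these numbers differ from one level to the next?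

What follows is electronic energy at B3LYP-D3(BJ)/def2-SVP in the gas phase, with each barrier counted from the separated molecules, wherever nothing else is named. On the optimised structures the calculation gives a 12.4 kcal/mol barrier at B3LYP-D3(BJ)/def2-SVP in the gas phase, in electronic energy, above the separated molecules. For the whole step it gives a -32.7 kcal/mol reaction energy at B3LYP-D3(BJ)/def2-SVP in the gas phase, in electronic energy, between the separate, relaxed molecules of the two sides.

How do these two numbers read with another basis set? The single points there give a 16.8 kcal/mol barrier at B3LYP-D3(BJ)/def2-TZVP//B3LYP-D3(BJ)/def2-SVP in the gas phase, in electronic energy, above the separated molecules. For the whole step the same single points yield a -26.3 kcal/mol reaction energy at B3LYP-D3(BJ)/def2-TZVP//B3LYP-D3(BJ)/def2-SVP in the gas phase, in electronic energy, between the separate, relaxed molecules of the two sides. With B3LYP-D3(BJ)/def2-SVP as the reference, B3LYP-D3(BJ)/def2-TZVP//B3LYP-D3(BJ)/def2-SVP gives a barrier, counted from the separated molecules, that is 4.4 kcal/mol higher, in electronic energy in the gas phase.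

And with another functional on that basis set? The single points there give a 20.9 kcal/mol barrier at M06-2X/def2-TZVP//B3LYP-D3(BJ)/def2-SVP in the gas phase, in electronic energy, above the separated molecules. For the whole step they yield a -32.8 kcal/mol reaction energy at M06-2X/def2-TZVP//B3LYP-D3(BJ)/def2-SVP in the gas phase, in electronic energy, between the separate, relaxed molecules of the two sides. With B3LYP-D3(BJ)/def2-SVP as the reference, M06-2X/def2-TZVP//B3LYP-D3(BJ)/def2-SVP gives a barrier, counted from the separated molecules, that is 8.5 kcal/mol higher, in electronic energy in the gas phase.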